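Which bonds have to be made and broken in `C/[N:8]=[N+:4](\C)[N-:1]C(=O)C(F)(F)F.[CH2:7]=[CH2:6]>>C[N:8]1[N:4](C)[N:1](C(=O)C(F)(F)F)[CH2:6][CH2:7]1`?

The step drawn here, read from left to right, is a 1,3-dipolar cycloaddition of an azimine to an alkene.

Start with the two bonds that form, N8-C7 and N1-C6. Each joins an end of the nitrogen chain to a methylene end of the alkene, and N4, the middle nitrogen, receives no new bond. No bond breaks as drawn. What the drawing gives up is two double bonds: N8-N4 drops to a single bond, and C7-C6 drops to a single bond.

Now let us take the molecules one at a time. On the left stands the azimine, `C/[N:8]=[N+:4](\C)[N-:1]C(=O)C(F)(F)F`, an open chain of three nitrogens. N4 carries the formal positive charge and N1 the formal negative charge. N8 and N4 each bear a methyl group. N1 bears a trifluoroacetyl group, attached through its carbonyl carbon. Beside the azimine stands ethene, `[CH2:7]=[CH2:6]`, whose two carbons are C7 and C6, and it carries no substituent at either of them.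

On the right stands a single molecule, `CN1CCN(C(=O)C(F)(F)F)N1C`, a ring of five atoms made up of the three nitrogens and the two carbons. The formal charges of the left side are gone from it, and every atom of the ring is neutral as drawn.

The geometries, the harmonic frequencies and the energies all come from one level, B3LYP-D3(BJ)/def2-SVP in the gas phase; the two reaction energies told here are taken between the separate, relaxed molecules of the two sides, as the product side's energy less the reactant side's; the class is one in which two molecules become one.

This step has an electronic reaction energy of -45.9 kcal/mol; with zero-point energy it stands at -40.6 kcal/mol: a correction of +5.3 kcal/mol.

The correction is a change in zero-point energy, the energy that every vibration keeps even at absolute zero: where two molecules join, part of their translation and rotation turns into new vibrations, which add to the product side's zero-point energy.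

For the 22,029 computed steps of whatever class in which two molecules become one, the largest with 28 non-hydrogen atoms, the middle one of the corrections is +4.5 kcal/mol; four in five stay between +3.4 kcal/mol and +5.6 kcal/mol; where no class is known, add 4.5 kcal/mol to the electronic reaction energy and keep a margin of 1.1 kcal/mol. That count is mostly of cycloadditions, though, and a whole class of any kind can lie outside its margin.

Narrowed to this class (232 counted steps) the median correction is +4.6 kcal/mol and four in five fall between +4.2 kcal/mol and +5.1 kcal/mol; this step's own correction lies over that range.

On a further step of the class the estimate of the reaction energy with zero-point energy is its electronic reaction energy plus 4.6 kcal/mol, give or take 0.5 kcal/mol, as far as that range reaches from the median; both margins are on the correction between the two kinds of energy, neither on the level's own error.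

This step by the coarser rule: -41.4 kcal/mol, against -40.6 kcal/mol from the calculation, a gap of 0.8 kcal/mol, inside that rule's margin of 1.1 kcal/mol.

The class's rule yields -45.9 kcal/mol plus 4.6 kcal/mol, that is -41.3 kcal/mol, and leaves 0.7 kcal/mol to the computed -40.6 kcal/mol: outside the class's margin of 0.5 kcal/mol; on this step the class's rule is the closer of the two.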